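`CS[C:3](=[S:4])[O:6][CH2:5][CH2:1]c1ccncc1>>CS[C:3]([SH:4])=[O:6].c1cc([CH:1]=[CH2:5])ccn1`

`CS[C:3](=[S:4])[O:6][CH2:5][CH2:1]CC#N>>CS[C:3]([SH:4])=[O:6].N#CC[CH:1]=[CH2:5]`

Taken from left to right as drawn, each of the two reactions is a Chugaev elimination.

One group is all that changes between the two: the 4-pyridyl member has a 4-pyridyl ring on C1, the cyanomethyl member a cyanomethyl group there. Left-hand side, both members: one molecule, a chain running from C1 through C5 to O6, with O6 joined to C3. C3 also carries S4 by a double bond and a methylthio group, and C1 carries H1. Right-hand side, both members: two molecules. One holds C3, O6, S4 and H1, and it is the same molecule in both members. The other holds C1 and C5, with C5 as a terminal methylene. New on the right-hand side: H1-S4. Gone from the left-hand side: H1-C1 and C5-O6. C1-C5 rises to a double bond, O6-C3 rises to a double bond, and C3-S4 drops to a single bond. On both sides of both reactions the changed group sits directly on C1, an atom whose bonds change. In the 4-pyridyl member a ring carbon is bonded to C1, with the ring nitrogen opposite that carbon. In the cyanomethyl member a methylene is bonded to C1, and that methylene bears the cyano group.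

What is compared throughout is the reaction energy at B3LYP-D3(BJ)/def2-SVP in the gas phase; the same structures, optimised at B3LYP-D3(BJ)/def2-SVP, are used for both kinds of energy, and the harmonic frequencies come from that level; right-hand side less left-hand side, taken between the separate, relaxed molecules of the two sides: that is either member's reaction energy; which member has the lower, that is the more negative, reaction energy is said only for differences above 1.0 kcal/mol; each free energy is that of ideal gases at 1 atm and 298.15 K; one molecule ends as two in both reactions: translation and rotation are gained at the cost of vibration, a gain of entropy that the free energy counts and the electronic energy does not.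

In electronic energy the reaction energy of the 4-pyridyl member is 12.2 kcal/mol and that of the cyanomethyl member 16.0 kcal/mol: a difference of 3.8 kcal/mol, and the 4-pyridyl member lies lower.

For the reaction energy in free energy the calculation returns -5.3 kcal/mol for the 4-pyridyl member and -2.4 kcal/mol for the cyanomethyl member: a difference of 2.9 kcal/mol, and the 4-pyridyl member lies lower.

Run the cyanomethyl member's reaction forwards and the 4-pyridyl member's backwards, on paper: the energy of that exchange is the cyanomethyl member's reaction energy less the 4-pyridyl member's.

The 4-pyridyl member's reaction energy shifts by -17.5 kcal/mol between electronic energy and free energy; the cyanomethyl member's shifts by -18.4 kcal/mol; that takes the difference from +3.8 kcal/mol to +2.9 kcal/mol: a change of 0.9 kcal/mol.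

For 124 counted pairs from 141 reactions of the class, one reaction energy shifts by 18.4 kcal/mol and a pair's difference by 0.6 kcal/mol (median sizes); in eight pairs out of ten the difference changes by 1.0 kcal/mol at most; 96 pairs can be ranked in electronic energy, and in free energy the ranking is unchanged in 85, reversed in none and lost, as too close, in 11; this pair is one of the pairs counted for the class.

On a further pair from this class, no correction is applied: the difference in electronic energy is taken over in free energy, and eight times out of ten that misses by 1.0 kcal/mol or less; the lower member stays the lower in 85 of 96 pairs that can be ranked; for a single reaction energy the median shift is 18.4 kcal/mol: at least twice a difference's 0.6 kcal/mol; whether the harmonic treatment is right in itself, these counts do not say.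

This pair: a change of 0.9 kcal/mol in the difference, within the 1.0 kcal/mol that covers eight pairs in ten; the 4-pyridyl member stays the lower member, in electronic energy and in free energy.

How often such an estimate holds was counted on some computed cases of the class; for further cases it may hold less often.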